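Let us begin at the reactant end of the path, where every bond on the board is still as drawn on the left. The step we want to follow is `C1COC([C:3]#[N+:8][S-:9])O1.C[C:2](CC(F)(F)F)=[O:7]>>C[C@:2]1(CC(F)(F)F)[C:3](C2OCCO2)=[N:8][S:9][O:7]1`. The step drawn here, read from left to right, is a 1,3-dipolar cycloaddition of a nitrile sulfide to a carbonyl group. This way round is one of two ways in which these two partners could add; calculation alone does not settle which way such partners take in an experiment.

We take the left side one molecule at a time. The nitrile sulfide `[S-:9][N+:8]#[C:3]C1OCCO1` carries a five-membered ring with two oxygen atoms. That ring hangs on C3, and C3 has two neighbours: the ring carbon and N8. The bond C3-N8 is drawn triple, N8 bears the formal plus charge, and S9, bonded only to N8, bears the formal minus charge. The carbonyl partner `C[C:2](=[O:7])CC(F)(F)F` has C2 at its centre. C2 carries a methyl group and a methylene group that leads on to a trifluoromethyl group, and it is doubly bonded to O7, which has no other neighbour.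

Now we read across the arrow. Two bonds form: C3-C2 and S9-O7. No bond breaks in the drawing. On the right, C3-N8 is a double bond and C2-O7 is a single bond. C2 has four neighbours there, and S9 stands between N8 and O7. The atoms C2, C3, N8, S9 and O7 lie in one ring, and the product as drawn is `C[C@@]1(CC(F)(F)F)OSN=C1C1OCCO1`. The methyl group, the trifluoromethyl group and the ring with two oxygen atoms stand alike on both sides of the arrow.

Before we follow the path, we agree on our terms. Unless something else is named, barriers are counted from the complex of the two partners and given in electronic energy, in the gas phase, at B3LYP-D3(BJ)/def2-SVP. Likewise, by bond order is meant the Wiberg bond order in the IAO basis, by charge the IAO charge.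

We keep our eyes on two pairs of atoms, C3 with C2 and S9 with O7. 2% of the way along the stretch of the path in which the bonds change, the electronic energy at B3LYP-D3(BJ)/def2-SVP in the gas phase lies 8.7 kcal/mol above the complex of the two partners; C3-C2 measures 2.58 Å (bond order 0.05), S9-O7 measures 2.78 Å (0.04).

Where does the transition state lie? The transition state comes at 50% of the stretch of the path in which the bonds change. And how high does it stand? The calculation gives a barrier that comes to 20.5 kcal/mol in electronic energy above the complex of the two partners at B3LYP-D3(BJ)/def2-SVP in the gas phase. Beside it we write a barrier that comes to 21.6 kcal/mol in electronic energy above the complex of the two partners at ωB97M-V/def2-TZVP//B3LYP-D3(BJ)/def2-SVP in the gas phase.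

How far have the two forming bonds come at the transition state? Early or late is judged here by the bond orders: on average the two forming bonds have come 41% of their way at the transition state (early under 40%, late over 60%), which makes it central; the place on the way, in per cent of the stretch, is a second measure.

We go on along the path and turn again to the same two pairs, C3 with C2 and S9 with O7. 74% of the way along the stretch of the path in which the bonds change, the electronic energy at B3LYP-D3(BJ)/def2-SVP in the gas phase lies 12.0 kcal/mol above the complex of the two partners; C3-C2 measures 1.68 Å (bond order 0.81), S9-O7 measures 2.20 Å (0.58). The point at 74% of that stretch is not the path's end: its energy stands 21.0 kcal/mol above the minimum at the product end of the path. For the step as a whole we write down a reaction energy that comes to -9.0 kcal/mol in electronic energy between the minima at the two ends of the path at B3LYP-D3(BJ)/def2-SVP in the gas phase. B3LYP-D3(BJ)/def2-SVP puts this step's reaction energy too high: on the same geometries ωB97M-V/def2-TZVP gives -22.6 kcal/mol.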